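What do the structures alone say? The lactone `C[C@@H:3]1[CH2:1][O:6][C:5]1=O` has a four-membered ring of C3, C1, O6 and C5. A methyl group sits on C3, C1 is a methylene carbon, and C5 carries the carbonyl oxygen. The ring bonds C3-C1 and O6-C5 break in the same step. C3-C5 rises to a double bond and C1-O6 rises to a double bond. The two products are `CC=C=O` and `C=O`.

What should such a fragmentation cost? From the structures one would expect the opened ring to give back some energy. The forecaster reasoned that the step would trade two sigma bonds for two pi bonds. It expected the ketene double bond among them to be relatively weak. The forecaster concluded that the two small molecules should lie clearly above the lactone. It reasoned that the forward barrier should equal that gap plus the barrier of the reverse addition of ketene and formaldehyde.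

Before any figure can be weighed, its terms have to be fixed: unless something else is named, an energy here is an electronic energy at ωB97M-V/def2-TZVP on geometries from B3LYP-D3(BJ)/def2-SVP in the gas phase, and a barrier is counted from the reactant at its lowest located minimum.

How high, then, is the saddle point? The calculation finds a barrier of 60.7 kcal/mol in electronic energy above the reactant at its lowest located minimum at ωB97M-V/def2-TZVP//B3LYP-D3(BJ)/def2-SVP in the gas phase. The blind forecast of 55.0 kcal/mol for the barrier in electronic energy above the reactant at its lowest located minimum at ωB97M-V/def2-TZVP//B3LYP-D3(BJ)/def2-SVP in the gas phase came out 5.7 kcal/mol too low.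

And what do the two fragments cost? The computed answer is a reaction energy of 38.5 kcal/mol in electronic energy between the separate, relaxed molecules of the two sides at ωB97M-V/def2-TZVP//B3LYP-D3(BJ)/def2-SVP in the gas phase. The blind forecast of 28.0 kcal/mol for the reaction energy in electronic energy between the separate, relaxed molecules of the two sides at ωB97M-V/def2-TZVP//B3LYP-D3(BJ)/def2-SVP in the gas phase came out 10.5 kcal/mol too low.

Is that bare electronic barrier the one to quote? Zero-point energy is the vibrational energy that a molecule keeps even in its lowest vibrational state. Counting this term, the step shows a barrier of 57.0 kcal/mol in electronic energy with zero-point energy above the reactant at its lowest located minimum at ωB97M-V/def2-TZVP//B3LYP-D3(BJ)/def2-SVP in the gas phase. Seen as a shift, going from electronic energy to electronic energy with zero-point energy at B3LYP-D3(BJ)/def2-SVP in the gas phase lowers the barrier, counted from the reactant at its lowest located minimum, by 3.7 kcal/mol.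

What does enthalpy make of it? The saddle point stands at a barrier of 57.7 kcal/mol in enthalpy above the reactant at its lowest located minimum at ωB97M-V/def2-TZVP//B3LYP-D3(BJ)/def2-SVP in the gas phase.

Free energy asks for two further choices, the treatment of low modes and the standard state. The harmonic treatment supplies a barrier of 56.2 kcal/mol in free energy (harmonic, 1 atm) above the reactant at its lowest located minimum at ωB97M-V/def2-TZVP//B3LYP-D3(BJ)/def2-SVP in the gas phase. The treatment after Grimme supplies a barrier of 56.3 kcal/mol in free energy (low modes after Grimme, 1 atm) above the reactant at its lowest located minimum at ωB97M-V/def2-TZVP//B3LYP-D3(BJ)/def2-SVP in the gas phase.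

What remains to check is the standard state. The treatment after Grimme there brings a barrier of 56.3 kcal/mol in free energy (low modes after Grimme, 1 M) above the reactant at its lowest located minimum at ωB97M-V/def2-TZVP//B3LYP-D3(BJ)/def2-SVP in the gas phase. The harmonic treatment there brings a barrier of 56.2 kcal/mol in free energy (harmonic, 1 M) above the reactant at its lowest located minimum at ωB97M-V/def2-TZVP//B3LYP-D3(BJ)/def2-SVP in the gas phase.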